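What does the drawing settle before any calculation? The step as drawn is `O=[N+]([O-])c1ccc([C@@H:3]([CH:2]=[CH2:5])[S:6][C:1]#[N:4])cc1>>O=[N+]([O-])c1ccc(/[CH:3]=[CH:2]/[CH2:5][N:4]=[C:1]=[S:6])cc1`. C3 carries a hydrogen, S6, the vinyl group made of C2 and C5, and the benzene ring with the nitro group at its para position. S6 bears the cyano group, C1 and N4, and C5 is the terminal methylene carbon of the vinyl group. Which bonds must change? N4-C5 forms and S6-C3 breaks. C3-C2 rises to a double bond, C2-C5 drops to a single bond, and C1-S6 rises to a double bond. N4-C1 goes from the triple bond drawn on the left to the double bond drawn on the right. S6, C1, N4, C5, C2 and C3 make up the ring of six atoms at the transition state.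

The step drawn here, read from left to right, is a [3,3]-sigmatropic rearrangement of an allylic cyanate or thiocyanate to an isocyanate or isothiocyanate.

How high is the saddle point? When someone quotes "the barrier", which quantity is meant: a bare electronic energy, or something with vibrations and a standard state folded in? Does the choice move the number at all?

One convention has to be fixed before a height means anything: unless something else is named, an energy here is an electronic energy at ωB97M-V/def2-TZVP on geometries from B3LYP-D3(BJ)/def2-SVP in the gas phase, and a barrier is counted from the reactant at its lowest located minimum. The calculation finds a barrier of 22.4 kcal/mol above the reactant at its lowest located minimum, in electronic energy at ωB97M-V/def2-TZVP//B3LYP-D3(BJ)/def2-SVP in the gas phase.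

A sceptic asks what that figure leaves out, and vibrations come first. With them the step has a barrier of 22.1 kcal/mol above the reactant at its lowest located minimum, in electronic energy with zero-point energy at ωB97M-V/def2-TZVP//B3LYP-D3(BJ)/def2-SVP in the gas phase. What of the thermal terms? The step carries a barrier of 21.6 kcal/mol above the reactant at its lowest located minimum, in enthalpy at ωB97M-V/def2-TZVP//B3LYP-D3(BJ)/def2-SVP in the gas phase. And once free energy is the quantity quoted? The same saddle point stands at a barrier of 22.9 kcal/mol above the reactant at its lowest located minimum, in free energy (harmonic, 1 atm) at ωB97M-V/def2-TZVP//B3LYP-D3(BJ)/def2-SVP in the gas phase. What of the treatment of low modes? The calculation has a barrier of 22.7 kcal/mol above the reactant at its lowest located minimum, in free energy (low modes after Grimme, 1 atm) at ωB97M-V/def2-TZVP//B3LYP-D3(BJ)/def2-SVP in the gas phase.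

The standard state of a free energy for dissolved species is the fixed reference concentration at which each species is counted. What does changing that reference do? The harmonic treatment yields a barrier of 22.9 kcal/mol above the reactant at its lowest located minimum, in free energy (harmonic, 1 M) at ωB97M-V/def2-TZVP//B3LYP-D3(BJ)/def2-SVP in the gas phase. The companion figure is a barrier of 22.7 kcal/mol above the reactant at its lowest located minimum, in free energy (low modes after Grimme, 1 M) at ωB97M-V/def2-TZVP//B3LYP-D3(BJ)/def2-SVP in the gas phase.

Where does the step lead once it has crossed the saddle point? The step has a reaction energy between the minima at the two ends of the path, in electronic energy at ωB97M-V/def2-TZVP//B3LYP-D3(BJ)/def2-SVP in the gas phase that comes to -7.7 kcal/mol. It also has a reaction energy between the minima at the two ends of the path, in electronic energy at B3LYP-D3(BJ)/def2-SVP in the gas phase that comes to -17.0 kcal/mol.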